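In `C[Si](C)(C)O/[CH:1]=[CH:6]/[CH2:8][N:9]=[N+:3]=[N-:2]>>C[Si](C)(C)O[C@@H:1]([CH:6]=[CH2:8])[N:2]=[N+:3]=[N-:9]`, a trimethylsilyloxy group sits on the alkene carbon C1, and the azide group is attached through N9 to the methylene carbon C8, which neighbours the alkene carbon C6. The step drawn here, read from left to right, is a [3,3]-sigmatropic shift of an allylic azide (Winstein rearrangement). The reactant has a trans double bond between C1 and C6, each of these two carbons bearing one hydrogen. Its azide chain runs from C8 through N9 and N3 to the terminal N2, with the formal positive charge on N3 and the formal negative charge on N2. The product is an isomer of the reactant. In it, C1 is a saturated carbon bearing one hydrogen, the silyloxy oxygen, the azide nitrogen N2 and the vinyl group made up of C6 and C8; these four different substituents make C1 a stereocentre, drawn with one defined configuration. The new bond is N2-C1, and the bond lost is N9-C8. C8-C6 rises to a double bond, and C6-C1 drops to a single bond. In the product, N2 is the carbon-bound end of the azide group, and N9 is its terminal nitrogen, with the formal negative charge. The energies are electronic, in the gas phase; the geometries come from B3LYP-D3(BJ)/def2-SVP and stay the same at both levels; reaction energies are differences between the reactant and the product, each at its lowest located minimum. At B3LYP-D3(BJ)/def2-SVP this step's reaction energy is 1.2 kcal/mol; at ωB97M-V/def2-TZVP it is -0.2 kcal/mol: the reaction energy shifts by -1.4 kcal/mol; the reaction energy's sign turns between the two levels. In this class, with 108 steps counted, the shift has a median of -1.6 kcal/mol, eight of ten from -2.5 kcal/mol to -0.5 kcal/mol; this step is among those counted and lies inside that span. On a further step of the class, take 1.6 kcal/mol off its reaction energy at B3LYP-D3(BJ)/def2-SVP to estimate the one at ωB97M-V/def2-TZVP, give or take 1.1 kcal/mol, that span's farthest reach from its median; such a margin covers the move from one level to the other and says nothing of the error left at the second. Applied to this step, the rule turns 1.2 kcal/mol into -0.4 kcal/mol (less 1.6 kcal/mol); the value computed at ωB97M-V/def2-TZVP is -0.2 kcal/mol, a gap of 0.2 kcal/mol, inside the margin.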